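Which groups sit on or next to the reacting atoms? Read them off the drawing: `COC(=O)[c:5]1c(=O)o[cH:4][cH:9][cH:2]1.c1csc([CH:8]=[CH2:1])n1>>COC(=O)[C@@:5]12C(=O)O[C@@H:4]([CH:9]=[CH:2]1)[CH2:1][C@H:8]2c1nccs1`. As drawn, from left to right, this step is a Diels-Alder reaction of a 2-pyrone with an alkene.

The pyrone is a six-membered ring of five carbons and one oxygen. C5 carries the methyl ester group and is bonded to the ring carbonyl carbon. C4, at the other end of the reacting stretch, bears one hydrogen and is bonded to the ring oxygen. Between these two ends lie C2 and C9, each with one hydrogen. As drawn, the ring has the double bonds C5-C2 and C9-C4, linked by the single bond C2-C9. The alkene is a vinyl group on a thiazole ring. C8 bears one hydrogen and is attached to the thiazole carbon that stands between sulfur and nitrogen. C1 is the methylene end, with two hydrogens.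

Two bonds form: C5-C8 and C4-C1. The ester-bearing carbon of the pyrone bonds to the thiazole-bearing carbon of the alkene, and the oxygen-bearing carbon bonds to the methylene end. C8-C1 drops to a single bond. C5-C2 drops to a single bond, and so does C9-C4, while C2-C9 rises to a double bond.

The product has a new six-membered carbon ring, made up of C5, C2, C9, C4, C1 and C8, and its one double bond is C2-C9. The lactone link from C5 through the carbonyl group and the ring oxygen to C4 is kept as a bridge across that ring. C5 is now a quaternary carbon bearing the ester group, the lactone carbonyl, C2 and C8. C4 bears the ring oxygen, its hydrogen, C9 and C1. C8 keeps its hydrogen and the thiazole ring.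

Both barriers count from the separated molecules, at B3LYP-D3(BJ)/def2-SVP in the gas phase, with geometries and harmonic frequencies of that level; in this class two molecules meet at the saddle point. Added here is the change in zero-point energy, the energy that a molecule's vibrations keep even at absolute zero. This reaction's barrier: 7.7 kcal/mol in electronic energy, 9.2 kcal/mol with zero-point energy; the correction is +1.5 kcal/mol. 34 reactions of the class are counted: their median correction is +1.5 kcal/mol, and four of five run from +1.3 kcal/mol to +1.7 kcal/mol. A margin of 0.2 kcal/mol around the electronic barrier plus 1.5 kcal/mol took in at least four in five of these reactions: keep it for a further reaction. 7.7 kcal/mol plus 1.5 kcal/mol makes 9.2 kcal/mol; computed: 9.2 kcal/mol; the gap, 0.0 kcal/mol, lies inside the margin. B3LYP-D3(BJ)/def2-SVP puts this step's electronic barrier too low: on the same geometries ωB97M-V/def2-TZVP gives 14.7 kcal/mol.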